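Start with the drawing: `C[N-:5][N+:9]#[C:4]c1c(F)c(F)c(F)c(F)c1F.CS(=O)(=O)[C:6]#[N:1]>>CS(=O)(=O)[c:6]1[n:5](C)[n:9][c:4](-c2c(F)c(F)c(F)c(F)c2F)[n:1]1`. One molecule is `C[N-:5][N+:9]#[C:4]c1c(F)c(F)c(F)c(F)c1F`, with a methyl group on N5 and an aryl ring on C4. The other is `CS(=O)(=O)[C:6]#[N:1]`, with a methylsulfonyl group on C6. C4 must bond to N1 and N5 must bond to C6, so a ring of five atoms closes, holding C4, N1, C6, N5 and N9.

The one change is the aryl ring. The pentafluorophenyl member carries five fluorines on it, and the 3,5-difluorophenyl member, which starts from `C[N-:5][N+:9]#[C:4]c1cc(F)cc(F)c1`, carries two. The two ring carbons beside the point of attachment bear fluorine in the pentafluorophenyl member and hydrogen in the other. That ring is attached directly to C4, an atom that gains a bond in this step. Everything else in the two reactions is the same.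

What does this swap do to the barrier? Does it touch only C4-N1, the new bond at the carbon holding the ring, or N5-C6 on the other side of the closing ring as well?

For the energies in this comparison, unless something else is named, barriers are counted from the separated molecules and given in electronic energy, in the gas phase, at ωB97M-V/def2-TZVP//B3LYP-D3(BJ)/def2-SVP. On the barrier itself, going from the 3,5-difluorophenyl member to the pentafluorophenyl member raises the barrier in electronic energy above the separated molecules at ωB97M-V/def2-TZVP//B3LYP-D3(BJ)/def2-SVP in the gas phase by 2.1 kcal/mol, from -2.8 kcal/mol to -0.7 kcal/mol.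

Now the two transition states, bond by bond; by bond order is meant the Wiberg bond order in the IAO basis, at B3LYP-D3(BJ)/def2-SVP. The bond at the carbon holding the ring comes up for inspection now. In the calculation, C4-N1 at the transition state of the pentafluorophenyl member, 2.44 Å, is shorter than that bond at the transition state of the 3,5-difluorophenyl member, 2.48 Å. And what of N5-C6, and the progress of each new bond? Here the two members are about the same in the N5-C6 distance, the share of its change in bond order that C4-N1 has made and the share of its change in bond order that N5-C6 has made, all at the transition state.

Within each molecule the two forming bonds can be set side by side: C4-N1 at the transition state of the pentafluorophenyl member, 2.44 Å, is longer than N5-C6, 2.14 Å, and N5-C6 at the transition state of the 3,5-difluorophenyl member, 2.13 Å, is shorter than C4-N1, 2.48 Å. As for the position on the path, the transition state is early in both members.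

Where does the step end? The products are `C[n:5]1[n:9][c:4](-c2c(F)c(F)c(F)c(F)c2F)[n:1][c:6]1S(C)(=O)=O` and `C[n:5]1[n:9][c:4](-c2cc(F)cc(F)c2)[n:1][c:6]1S(C)(=O)=O`, each with the sulfonyl group on C6, the aryl ring on C4 and the methyl group on N5. For these two, the reaction energy in electronic energy between the separate, relaxed molecules of the two sides at ωB97M-V/def2-TZVP//B3LYP-D3(BJ)/def2-SVP in the gas phase for the 3,5-difluorophenyl member, -100.3 kcal/mol, is lower than that for the pentafluorophenyl member, -96.1 kcal/mol.

A last look at the two barriers, this time from the geometry calculations themselves: the barrier in electronic energy above the separated molecules at B3LYP-D3(BJ)/def2-SVP in the gas phase for the pentafluorophenyl member, -6.7 kcal/mol, is higher than that for the 3,5-difluorophenyl member, -9.3 kcal/mol.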